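Two bonds have to break in `O=[C:8]1[CH2:3][C:9](c2ccccc2)=[C:5](Cl)[CH2:2][O:6]1>>O=[C:8]=[O:6].Cl[C:5]([C:9](c1ccccc1)=[CH2:3])=[CH2:2]`, namely C3-C8 and C2-O6. Let us read the ring off the board: C8, C3, C9, C5, C2 and O6 make a six-membered ring, with a carbonyl oxygen on C8, a phenyl group on C9 and a chlorine on C5, and C9-C5 is the double bond of the ring. Cutting those two bonds opens the ring in two places and splits it into two molecules. C8 leaves with O6 and its carbonyl oxygen as carbon dioxide, and the four carbons C3, C9, C5 and C2 remain as a chain. Then the bonds that stay change their order: C3-C9 rises to a double bond, C5-C2 rises to a double bond and O6-C8 rises to a double bond. C9-C5 drops to a single bond. The step drawn here, read from left to right, is a retro-hetero-Diels-Alder loss of carbon dioxide from a 3,6-dihydro-2-pyranone to a diene.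

We take the structures of the saddle point and of the minima on both sides from B3LYP-D3(BJ)/def2-SVP, where the geometries are optimised; each other level here is a single point on those same geometries. What do we want to know? How high is the barrier at the geometry's own level, and how far does that number differ from the ones at B3LYP-D3(BJ)/def2-TZVP and at PBE0-D3(BJ)/def2-SVP? What follows is electronic energy at B3LYP-D3(BJ)/def2-SVP in the gas phase wherever nothing else is named, with each barrier counted from the reactant at its lowest located minimum.

We start with the shifts, one level at a time. Going from B3LYP-D3(BJ)/def2-SVP to B3LYP-D3(BJ)/def2-TZVP//B3LYP-D3(BJ)/def2-SVP, in electronic energy in the gas phase, lowers the barrier, counted from the reactant at its lowest located minimum, by 2.8 kcal/mol. Now we change the other name on the board. Going from B3LYP-D3(BJ)/def2-SVP to PBE0-D3(BJ)/def2-SVP//B3LYP-D3(BJ)/def2-SVP, in electronic energy in the gas phase, raises the barrier, counted from the reactant at its lowest located minimum, by 5.6 kcal/mol. With the shifts written down, we put up the barriers themselves, in the same order. Keeping the structures of the saddle point and of the minima on both sides as B3LYP-D3(BJ)/def2-SVP gave them, the barrier in electronic energy above the reactant at its lowest located minimum in the gas phase is 39.0 kcal/mol at B3LYP-D3(BJ)/def2-SVP, 36.2 kcal/mol at B3LYP-D3(BJ)/def2-TZVP and 44.6 kcal/mol at PBE0-D3(BJ)/def2-SVP.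

That leaves the two sides of the step. What separates the ring on the left from carbon dioxide and the diene on the right? We begin at the geometry's own level, with a reaction energy of 3.2 kcal/mol in electronic energy between the separate, relaxed molecules of the two sides at B3LYP-D3(BJ)/def2-SVP in the gas phase. Next on the board goes a reaction energy of -3.5 kcal/mol in electronic energy between the separate, relaxed molecules of the two sides at B3LYP-D3(BJ)/def2-TZVP//B3LYP-D3(BJ)/def2-SVP in the gas phase. The last entry is a reaction energy of 10.1 kcal/mol in electronic energy between the separate, relaxed molecules of the two sides at PBE0-D3(BJ)/def2-SVP//B3LYP-D3(BJ)/def2-SVP in the gas phase. Outside that comparison, ωB97M-V/def2-TZVP, which benchmarks usually find more accurate, gives this step a barrier of 45.1 kcal/mol and a reaction energy of +1.4 kcal/mol on the same geometries.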